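`[RhH:5]<-1(<-[P](c2ccccc2)(C)C)(<-[C-]#[O+])(<-[CH2:1]=[CH:4]1C[C@H](Nc1c(ccc(C)c1)C)C1CCCCC1)<-[C-:3]#[O+]`

The organic partner here is a terminal alkene, held side-on by rhodium through C1 and C4, with a chain running from C4 through a methylene to a carbon that bears a cyclohexyl ring and an amine nitrogen, and that nitrogen carries a dimethylphenyl ring. `[RhH:5]<-1(<-[P](c2ccccc2)(C)C)(<-[C-]#[O+])(<-[CH2:1]=[CH:4]1C[C@H](Nc1c(ccc(C)c1)C)C1CCCCC1)<-[C-:3]#[O+]>>[Rh:5](<-[C-:3]#[O+])(<-[P](c1ccccc1)(C)C)([C@@H:4]([CH3:1])C[C@@H](C1CCCCC1)Nc1cc(ccc1C)C)<-[C-]#[O+]` What happens here is a hydride shift from rhodium to the end carbon of a bound alkene. As drawn, C1-H5 forms, and Rh5-H5 and Rh5-C1 break. In the starting complex Rh5 holds dimethylphenylphosphine and two carbon monoxide ligands. Behind energies and structures stands OrbMol v2, which is a neural network potential.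

The forecaster took the start for a saturated metal with a full electron shell, the alkene lying in the equatorial plane and H5 axial, working from the drawing, the type of step and a note on the start, and no number. It reasoned that the alkene had to turn about its axis to the metal before any transfer, which would give up some back-donation, but the carbonyls, as strong acceptors, left little of that to lose, so the turn looked affordable while still supplying much of the barrier. The hydride seemed mobile on an electron-poor metal, and the transfer itself looked easy. Sending H5 to the end carbon put the metal on substituted C4, beside a branched chain with a cyclohexyl ring and an arylamine, and that crowding near the phosphine seemed likely to lift the saddle a little above the linear case. For the product it weighed a new carbon-hydrogen bond and a metal-carbon bond against the lost hold on the alkene and a metal left short of a full shell, with a contact from a beta hydrogen or the nitrogen perhaps recovering some of that while the secondary alkyl suffered strain, and it settled on a step slightly downhill. It pictured an early to middling, hydride-like saddle, with H5 still near the metal and still far from C1.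

The calculation then followed this step from minimum to minimum. OrbMol v2 was fitted to ωB97M-V/def2-TZVPD, and a small network trained at that level on like steps corrected its electronic energies. Forms with the ligands rearranged were not computed. The zero is the starting form, in gas-phase electronic energy. The path passes over a saddle point 19.0 kcal/mol above the start. The barrier belongs to one initial conformer. On the barrier the forecaster offered 12.0 kcal/mol, which is 7.0 kcal/mol too low. The second minimum sits 5.4 kcal/mol below the first, and the path carries a barrier of 24.4 kcal/mol for the way back. For the end minus the start the forecast came to -1.0 kcal/mol, 4.4 kcal/mol too high. Zero-point energy is left out of the electronic energies, while a hydrogen moves in this step.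

Now for the atoms along the path. The alkene starts turned across the bond from Rh5 to H5 and must line up on the way. C4-C1 is 1.39 Å at the start, 1.43 Å in the transition state and 1.53 Å at the end. Rh5-C1 reads 2.23 Å in the transition structure, and at the transition state Rh5-C4 measures 2.14 Å. The angle C4-Rh5-H5 measures 75° at the transition state, and the angle Rh5-H5-C1 measures 88° in the transition structure. Rh5-C3 runs from 1.93 Å at the start to 1.90 Å at the saddle point and to 1.90 Å at the end. Last comes the travelling hydrogen. At the start Rh5-H5 is 1.57 Å, at the saddle point 1.61 Å. For Rh5-H5 at the transition state the guess stood at 1.65 Å, 0.04 Å too long. C1-H5 is 1.61 Å at the transition state and 1.09 Å at the end. On C1-H5 in the transition structure the forecaster offered 1.72 Å, which is 0.11 Å too long.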